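Bonds to make and break in `c1cc([C:8]#[CH:4])co1.C[S:6][OH:5]>>C[S@@:6]([C:8](c1ccoc1)=[CH2:4])=[O:5]`: C4-H5 forms, C8-S6 forms and O5-H5 breaks, with H5 passing from oxygen to carbon. One partner is a terminal alkyne on a furan, a ring of five atoms with one oxygen. C4 is the alkyne end and carries one hydrogen. C8 is the inner alkyne carbon and is joined directly to a ring carbon; that ring carbon has no bond to the ring oxygen, and one ring carbon stands between them. The other partner is methanesulfenic acid: S6 bears a methyl group and is joined to the hydroxyl oxygen O5, whose hydrogen is H5. What is new in the product sits at the old triple bond and at sulfur. C4 is now a methylene end with two hydrogens, double-bonded to C8, and C8 bears the furan ring and S6. S6 now bears three groups, the methyl group, C8 and O5, with O5 drawn double to sulfur, and the sulfur is drawn as a stereocentre of one configuration.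

A card (a summary in numbers, counted over reactions of one class) of this reaction's class rests on 37 reactions that we have computed ourselves; each is, as drawn, a syn addition of a sulfenic acid to an alkyne over five centres, giving the vinyl sulfoxide; these reactions all pair ethyne with a sulfenic acid, or a terminal alkyne with methanesulfenic acid or another sulfenic acid; in all they have 10 to 16 non-hydrogen atoms. Among the card's reactions the group on the triple bond and the group on the sulfur of a sulfenic acid change. Measured from the separated molecules, every barrier here is an electronic energy at ωB97M-V/def2-TZVP//B3LYP-D3(BJ)/def2-SVP in the gas phase. The card's barriers: median 13.1 kcal/mol; eight in ten from 11.6 kcal/mol to 16.1 kcal/mol. The card checks itself: one member is left out and estimated by the median of the rest, and so each in turn; the mean miss is 1.6 kcal/mol, and for 73% of the members the estimate comes within two kcal/mol. Estimated from the other members alone, this reaction's barrier is 13.1 kcal/mol. The calculation on this reaction itself puts the barrier at 12.7 kcal/mol. This reaction's barrier falls inside the span of eight of ten of the card's barriers. At 0.4 kcal/mol too high, the estimate's miss is smaller than the card's mean error of 1.6 kcal/mol. At the saddle point, C4-H5: between 1.38 Å and 1.49 Å in eight of ten of the card's reactions, 1.44 Å by the card's estimate, 1.44 Å in the calculation; C8-S6: between 2.36 Å and 2.46 Å in eight of ten of the card's reactions, 2.39 Å by the card's estimate, 2.41 Å in the calculation; O5-H5: between 1.13 Å and 1.21 Å in eight of ten of the card's reactions, 1.17 Å by the card's estimate, 1.17 Å in the calculation.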